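In `C[C:5]1=[C:2](Oc2ccccc2)[CH2:8][S:7](=O)(=O)[CH2:9]1>>C[C:5]([C:2](Oc1ccccc1)=[CH2:8])=[CH2:9].O=[S:7]=O`, the bonds that have to be broken are C8-S7 and C9-S7, and no bond has to be made between atoms that stand apart in the reactant. As drawn, from left to right, this step is a cheletropic loss of sulfur dioxide from a 3-sulfolene to a diene. The reactant `C[C:5]1=[C:2](Oc2ccccc2)[CH2:8][S:7](=O)(=O)[CH2:9]1` is a five-membered ring holding one sulfur atom and four carbon atoms. Its ring runs from C5 through C2, C8, S7 and C9 back to C5, with a double bond between C5 and C2. S7 carries two oxygen atoms outside the ring, each doubly bonded to it. C8 and C9 are methylene carbons, each joined to S7; the other ring neighbour of C8 is C2, and that of C9 is C5. C5 bears a methyl group. C2 bears a phenoxy group, attached through its oxygen atom. The product side holds two separate molecules. One is the diene `[CH2:9]=[C:5](C)[C:2](=[CH2:8])Oc1ccccc1`, an open chain of four carbons in the sequence C8, C2, C5, C9, with a methylene carbon at each end. The other is sulfur dioxide, `O=[S:7]=O`, in which S7 is bonded to its two oxygen atoms and to no carbon. C8-C2 and C5-C9, both single bonds in the ring, each rise to a double bond. C2-C5 drops to a single bond. Reaction energies are differences between the separate, relaxed molecules of the two sides; one set of geometries, optimised at B3LYP-D3(BJ)/def2-SVP, serves both levels; the energies are electronic, in the gas phase. From B3LYP-D3(BJ)/def2-SVP to B3LYP-D3(BJ)/def2-TZVP this step's reaction energy goes from 10.0 kcal/mol to 14.1 kcal/mol: the reaction energy shifts by +4.1 kcal/mol. For this class (493 counted steps), the shift has its median at +4.1 kcal/mol; +2.3 kcal/mol to +5.6 kcal/mol holds eight of ten; among those counted, this step lies inside that span. Given a further step of the class, its reaction energy at B3LYP-D3(BJ)/def2-SVP plus 4.1 kcal/mol stands for the one at B3LYP-D3(BJ)/def2-TZVP; the margin is 1.8 kcal/mol (how far the span above reaches from its median); what the margin covers is the shift's spread among the counted steps, not the error of either level. On this step 10.0 kcal/mol plus 4.1 kcal/mol gives 14.1 kcal/mol, which is the value computed at B3LYP-D3(BJ)/def2-TZVP to the tenth.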